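What is the barrier of this step between an azide and an alkyne, and how does its value depend on the kind of energy quoted?

In `C[Si](C)(C)[N:7]=[N+:2]=[N-:6].FC(F)C[C:8]#[CH:1]>>C[Si](C)(C)[n:7]1[n:2][n:6][cH:1][c:8]1CC(F)F`, a trimethylsilyl group sits on N7, one end of the azide chain N7, N2, N6, and N6, the other end, bears no group. On the alkyne, C8 carries a difluoroethyl group, joined through its methylene end, and C1 carries hydrogen. Two bonds form, N7-C8 and N6-C1. The product is a ring of five atoms in which the trimethylsilyl group and the difluoroethyl group stand on the neighbouring atoms N7 and C8, while C1 keeps its hydrogen and N2 and N6 carry no group.

The step drawn here, read from left to right, is a 1,3-dipolar cycloaddition of an azide to an alkyne.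

Two things are open from these structures alone. How high does the saddle point stand above the two separated molecules? And what happens to that height as one kind of energy takes the place of another?

Unless something else is named, barriers are counted from the separated molecules and given in electronic energy, in the gas phase, at ωB97M-V/def2-TZVP//B3LYP-D3(BJ)/def2-SVP. Starting from the bare electronic energy, the calculation finds a barrier of 22.2 kcal/mol in electronic energy above the separated molecules at ωB97M-V/def2-TZVP//B3LYP-D3(BJ)/def2-SVP in the gas phase. Zero-point energy is the next term to bring in, and with it comes a barrier of 22.8 kcal/mol in electronic energy with zero-point energy above the separated molecules at ωB97M-V/def2-TZVP//B3LYP-D3(BJ)/def2-SVP in the gas phase. Thermal terms then lead to enthalpy, where the step shows a barrier of 22.5 kcal/mol in enthalpy above the separated molecules at ωB97M-V/def2-TZVP//B3LYP-D3(BJ)/def2-SVP in the gas phase.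

The free energy of activation is the difference in Gibbs energy between the transition state and the separated reactants at a chosen temperature and standard state. With every vibration treated as harmonic, the calculation arrives at a barrier of 35.2 kcal/mol in free energy (harmonic, 1 atm) above the separated molecules at ωB97M-V/def2-TZVP//B3LYP-D3(BJ)/def2-SVP in the gas phase. The low modes are the next choice, and treated after Grimme they yield a barrier of 36.4 kcal/mol in free energy (low modes after Grimme, 1 atm) above the separated molecules at ωB97M-V/def2-TZVP//B3LYP-D3(BJ)/def2-SVP in the gas phase.

The standard state remains. Moving the harmonic value to the molar standard state gives a barrier of 33.3 kcal/mol in free energy (harmonic, 1 M) above the separated molecules at ωB97M-V/def2-TZVP//B3LYP-D3(BJ)/def2-SVP in the gas phase. The same move for the Grimme treatment gives a barrier of 34.5 kcal/mol in free energy (low modes after Grimme, 1 M) above the separated molecules at ωB97M-V/def2-TZVP//B3LYP-D3(BJ)/def2-SVP in the gas phase.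

Where does the step lead? The step has a reaction energy that comes to -62.0 kcal/mol in electronic energy between the minima at the two ends of the path at ωB97M-V/def2-TZVP//B3LYP-D3(BJ)/def2-SVP in the gas phase. It also has a reaction energy that comes to -61.1 kcal/mol in electronic energy between the minima at the two ends of the path at B3LYP-D3(BJ)/def2-SVP in the gas phase.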